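Which groups sit at the reacting atoms of the amine `C[CH2:1][CH:8](C)[NH:5][CH3:9]`? C8 has four different neighbours: a methyl group, one hydrogen, the nitrogen N5 and the methylene carbon C1 of an ethyl group. N5 carries one hydrogen and two carbons, C8 and C9, and is the nitrogen of a secondary amine. C9 is the carbon of the methyl group on nitrogen, and H9 is one of its three hydrogens. C1 carries two hydrogens and the end methyl group of the ethyl chain.

What happens to this amine as drawn? The reaction runs `C[CH2:1][CH:8](C)[NH:5][CH3:9]>>C[CH-:8][NH+:5]=[CH2:9].C[CH3:1]`, and one molecule gives two. Its class: steps of two public data sets, computed anew, in which bonds between the same elements form, break and change their order in the same pattern.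

Which bonds are lost? C8-C1 breaks, and C9-H9 breaks. C8 and C9 are the two carbons bonded to N5, and each of them is the site of one of these breaks.

Which bond is new? C1-H9 forms. C1, with its methyl group, now bears three hydrogens, and this fragment is ethane, `C[CH3:1]`.

What remains of the amine? The other product is `C[CH-:8][NH+:5]=[CH2:9]`. C9-N5 rises to a double bond, and C9 is now a methylene end. N5 keeps its hydrogen and bears a formal positive charge. C8, with its methyl group and its hydrogen, bears a formal negative charge. C8-N5 is drawn as a single bond on both sides of the reaction.

Which atoms make up the ring at the saddle point? The reacting atoms C1, C8, N5, C9 and H9 form a ring of five atoms there, and the methyl groups on C8 and C1 are no part of it.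

On geometries from B3LYP-D3(BJ)/def2-SVP throughout: electronic energies in the gas phase, with barriers from the minimum at the reactant end of the path. The barrier of this step: 82.5 kcal/mol at M06-2X/def2-TZVP; 83.0 kcal/mol at ωB97M-V/def2-TZVP; the move, +0.5 kcal/mol. Eight of ten of the 79 steps of its class computed alike show a move between -0.1 kcal/mol and +0.8 kcal/mol, with a median of +0.4 kcal/mol: this step lies inside that span. A small median move, +0.4 kcal/mol: what counts on a next step of this class computed alike is the allowance, 0.5 kcal/mol around the barrier at M06-2X/def2-TZVP with the median added: it held in eight of ten or more of these steps. For this step too the sum came within the allowance: 82.9 kcal/mol, 0.1 kcal/mol from its barrier at ωB97M-V/def2-TZVP; taken as it is, the barrier at M06-2X/def2-TZVP misses that at ωB97M-V/def2-TZVP by 0.5 kcal/mol; this step is itself among the 79 steps counted.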